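`C[C:8](C)=[N+:3]=[N-:7].C/[CH:6]=[CH:1]/C1OCCO1`

Two methyl groups sit on C8, which is doubly bonded to N3, and N7 is the terminal nitrogen of that chain. In the alkene, C6 bears a methyl group and its neighbour C1 bears a cyclic acetal with two ring oxygens. Each alkene carbon also carries one hydrogen. The reaction as drawn is `C[C:8](C)=[N+:3]=[N-:7].C/[CH:6]=[CH:1]/C1OCCO1>>C[C:8]1(C)[N:3]=[N:7][C@@H:6](C)[C@@H:1]1C1OCCO1`.

As drawn, from left to right, this step is a 1,3-dipolar cycloaddition of a diazo compound to an alkene.

Which bonds must change? C8-C1 forms and N7-C6 forms. C8-N3 drops to a single bond, and C1-C6 drops to a single bond. The drawn product holds a five-membered ring with a nitrogen-nitrogen double bond.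

How hard should this step be? The forecaster reasoned that a dialkyl diazo compound would react best with an electron-poor alkene. It reasoned that the acetal would withdraw only weakly and would not conjugate with the double bond. It expected this mismatch to push the barrier up. The methyl groups on the diazo carbon and the substituents on both alkene carbons should add to the barrier as well.

How favourable should the step be? The forecaster reasoned that converting two pi bonds into two sigma bonds would make the step clearly favourable. It expected the loss of the allene-like stabilisation of the diazo group to offset part of this. It also expected the new ring and its quaternary carbon to cost some energy.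

How high is the climb in the calculation? Unless something else is named, barriers are counted from the separated molecules and given in electronic energy, in the gas phase, at ωB97M-V/def2-TZVP//B3LYP-D3(BJ)/def2-SVP. The calculation gives an 11.9 kcal/mol barrier in electronic energy above the separated molecules at ωB97M-V/def2-TZVP//B3LYP-D3(BJ)/def2-SVP in the gas phase. The blind forecast of 18.0 kcal/mol for the barrier in electronic energy above the separated molecules at ωB97M-V/def2-TZVP//B3LYP-D3(BJ)/def2-SVP in the gas phase came out 6.1 kcal/mol too high.

What becomes of that barrier in other kinds of energy? The next value is a 13.1 kcal/mol barrier in electronic energy with zero-point energy above the separated molecules at ωB97M-V/def2-TZVP//B3LYP-D3(BJ)/def2-SVP in the gas phase. Going from electronic energy to electronic energy with zero-point energy at B3LYP-D3(BJ)/def2-SVP in the gas phase raises the barrier, counted from the separated molecules, by 1.2 kcal/mol.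

The enthalpy of activation is the difference in enthalpy between the saddle point and the separated molecules, with zero-point and thermal energy included. Here the saddle point stands at a 12.4 kcal/mol barrier in enthalpy above the separated molecules at ωB97M-V/def2-TZVP//B3LYP-D3(BJ)/def2-SVP in the gas phase. Going from electronic energy to enthalpy at B3LYP-D3(BJ)/def2-SVP in the gas phase moves the barrier, counted from the separated molecules, by 0.5 kcal/mol: the two values count as about the same.

Free energy comes next, and the calculation finds a 26.2 kcal/mol barrier in free energy (harmonic, 1 atm) above the separated molecules at ωB97M-V/def2-TZVP//B3LYP-D3(BJ)/def2-SVP in the gas phase. Going from electronic energy to free energy (harmonic, 1 atm) at B3LYP-D3(BJ)/def2-SVP in the gas phase raises the barrier, counted from the separated molecules, by 14.3 kcal/mol. A separate treatment of the low modes gives a 26.8 kcal/mol barrier in free energy (low modes after Grimme, 1 atm) above the separated molecules at ωB97M-V/def2-TZVP//B3LYP-D3(BJ)/def2-SVP in the gas phase. A change of standard state gives a 24.3 kcal/mol barrier in free energy (harmonic, 1 M) above the separated molecules at ωB97M-V/def2-TZVP//B3LYP-D3(BJ)/def2-SVP in the gas phase. Both treatments at once give a 24.9 kcal/mol barrier in free energy (low modes after Grimme, 1 M) above the separated molecules at ωB97M-V/def2-TZVP//B3LYP-D3(BJ)/def2-SVP in the gas phase.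

What do other levels give on the same structures? Keeping the structures of the saddle point and of the minima on both sides as B3LYP-D3(BJ)/def2-SVP gave them, the barrier in electronic energy above the separated molecules in the gas phase is 8.3 kcal/mol at B3LYP-D3(BJ)/def2-SVP, 7.6 kcal/mol at B3LYP-D3(BJ)/6-31G(d), 8.2 kcal/mol at PBE0-D3(BJ)/def2-SVP, 11.6 kcal/mol at ωB97X-D/def2-SVP and 11.9 kcal/mol at ωB97M-V/def2-TZVP.

Each of the other levels can be set against the one that produced the geometries. For a change of basis set, from B3LYP-D3(BJ)/def2-SVP to B3LYP-D3(BJ)/6-31G(d)//B3LYP-D3(BJ)/def2-SVP the barrier, counted from the separated molecules, moves by 0.7 kcal/mol: the two values count as about the same; both barriers are in electronic energy in the gas phase. For a change of functional, from B3LYP-D3(BJ)/def2-SVP to PBE0-D3(BJ)/def2-SVP//B3LYP-D3(BJ)/def2-SVP the barrier, counted from the separated molecules, moves by 0.1 kcal/mol: the two values count as about the same; both barriers are in electronic energy in the gas phase. In the remaining comparison, from B3LYP-D3(BJ)/def2-SVP to ωB97X-D/def2-SVP//B3LYP-D3(BJ)/def2-SVP the barrier, counted from the separated molecules, rises by 3.3 kcal/mol; both barriers are in electronic energy in the gas phase.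

Where does the step lead? The path ends on a reaction energy that comes to -40.1 kcal/mol in electronic energy between the minima at the two ends of the path at ωB97M-V/def2-TZVP//B3LYP-D3(BJ)/def2-SVP in the gas phase. It also shows a reaction energy that comes to -31.4 kcal/mol in electronic energy between the minima at the two ends of the path at B3LYP-D3(BJ)/def2-SVP in the gas phase. The separate molecules give a reaction energy that comes to -46.1 kcal/mol in electronic energy between the separate, relaxed molecules of the two sides at ωB97M-V/def2-TZVP//B3LYP-D3(BJ)/def2-SVP in the gas phase. The blind forecast of -32.0 kcal/mol for the reaction energy in electronic energy between the separate, relaxed molecules of the two sides at ωB97M-V/def2-TZVP//B3LYP-D3(BJ)/def2-SVP in the gas phase came out 14.1 kcal/mol too high.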